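Study notes, one step, read from the drawing. Bonds to make and break in `C/[CH:8]=[CH:3]\[CH:9]=[CH2:4].Clc1ccccc1[CH:1]=[O:5]>>C[C@@H:8]1[CH:3]=[CH:9][CH2:4][O:5][C@H:1]1c1ccccc1Cl`: C8-C1 forms and C4-O5 forms. C8-C3 drops to a single bond, C9-C4 drops to a single bond, C1-O5 drops to a single bond, and C3-C9 rises to a double bond.

Reading the partners atom by atom: in the diene `[CH2:4]=[CH:9]/[CH:3]=[CH:8]\C`, C8 carries the methyl group, C3 and C9 are the inner carbons, and C4 is the methylene end. In `[O:5]=[CH:1]c1ccccc1Cl`, C1 is the carbonyl carbon, bonded to the chlorophenyl group, and O5 is its oxygen. The chlorine stands ortho on that aryl ring. The product `C[C@@H:8]1[CH:3]=[CH:9][CH2:4][O:5][C@H:1]1c1ccccc1Cl` has a six-membered ring running C8, C3, C9, C4, O5, C1, with one oxygen in it, and both C8 and C1 are stereocentres as drawn.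

As drawn, from left to right, this step is a hetero-Diels-Alder reaction of a diene with a heterodienophile.

The saddle point and the minima on both sides were optimised at B3LYP-D3(BJ)/def2-SVP, and every other level in these notes is a single point on those geometries. At the saddle point the reacting atoms form a ring of six atoms, and its shape is endo. Open questions for later me: how high is the barrier at each level, what is the reaction energy at each level, and how far does each barrier lie from the one at the geometry's own level?

For these notes, energies are given in electronic energy at B3LYP-D3(BJ)/def2-SVP in the gas phase and a barrier is counted from the separated molecules, unless something else is named. At the start of the list, the calculation gives a 21.8 kcal/mol barrier at B3LYP-D3(BJ)/def2-SVP in the gas phase, in electronic energy, above the separated molecules.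

Now the single points, one functional after another, and one basis set after the other where a functional comes twice. The first of the four has a 19.6 kcal/mol barrier at PBE0-D3(BJ)/def2-SVP//B3LYP-D3(BJ)/def2-SVP in the gas phase, in electronic energy, above the separated molecules. The second has a 25.5 kcal/mol barrier at ωB97X-D/def2-SVP//B3LYP-D3(BJ)/def2-SVP in the gas phase, in electronic energy, above the separated molecules. The third has a 27.6 kcal/mol barrier at ωB97X-D/6-311+G(d,p)//B3LYP-D3(BJ)/def2-SVP in the gas phase, in electronic energy, above the separated molecules. The fourth has a 24.8 kcal/mol barrier at M06-2X/6-311+G(d,p)//B3LYP-D3(BJ)/def2-SVP in the gas phase, in electronic energy, above the separated molecules.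

Now the far end of the path, the ring product against the two starting molecules. The optimisation's own level comes out with a reaction energy of -23.0 kcal/mol at B3LYP-D3(BJ)/def2-SVP in the gas phase, in electronic energy, between the separate, relaxed molecules of the two sides. Taking the single points in the order used for the barriers, the first has a reaction energy of -31.5 kcal/mol at PBE0-D3(BJ)/def2-SVP//B3LYP-D3(BJ)/def2-SVP in the gas phase, in electronic energy, between the separate, relaxed molecules of the two sides. The second has a reaction energy of -29.2 kcal/mol at ωB97X-D/def2-SVP//B3LYP-D3(BJ)/def2-SVP in the gas phase, in electronic energy, between the separate, relaxed molecules of the two sides. The third has a reaction energy of -24.9 kcal/mol at ωB97X-D/6-311+G(d,p)//B3LYP-D3(BJ)/def2-SVP in the gas phase, in electronic energy, between the separate, relaxed molecules of the two sides. The fourth has a reaction energy of -27.1 kcal/mol at M06-2X/6-311+G(d,p)//B3LYP-D3(BJ)/def2-SVP in the gas phase, in electronic energy, between the separate, relaxed molecules of the two sides.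

Last come the shifts of the barrier, in that order once more. Beginning with the first of the four, with B3LYP-D3(BJ)/def2-SVP as the reference, PBE0-D3(BJ)/def2-SVP//B3LYP-D3(BJ)/def2-SVP gives a barrier, counted from the separated molecules, that is 2.2 kcal/mol lower, in electronic energy in the gas phase. For the second single point, with B3LYP-D3(BJ)/def2-SVP as the reference, ωB97X-D/def2-SVP//B3LYP-D3(BJ)/def2-SVP gives a barrier, counted from the separated molecules, that is 3.7 kcal/mol higher, in electronic energy in the gas phase. For the third, with B3LYP-D3(BJ)/def2-SVP as the reference, ωB97X-D/6-311+G(d,p)//B3LYP-D3(BJ)/def2-SVP gives a barrier, counted from the separated molecules, that is 5.8 kcal/mol higher, in electronic energy in the gas phase. And for the fourth, with B3LYP-D3(BJ)/def2-SVP as the reference, M06-2X/6-311+G(d,p)//B3LYP-D3(BJ)/def2-SVP gives a barrier, counted from the separated molecules, that is 3.0 kcal/mol higher, in electronic energy in the gas phase.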